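Start with what sits on the reacting atoms. In `COC(=O)C[N+:4](=[CH2:8])[O-:1]` the carbon C8 is a bare methylene, double-bonded to N4, which carries the formal positive charge; O1 on the same nitrogen carries the negative one. The other group on N4 is a methylene that leads to a methyl ester. In `N#C[C:5](C#N)=[CH2:7]` C7 is again a bare methylene, and C5 bears both cyano groups. The bond C8-C5 forms and the bond O1-C7 forms, C8-N4 drops to a single bond and C5-C7 drops to a single bond. The product `COC(=O)CN1CC(C#N)(C#N)CO1` has a five-membered ring in which the carbon with the two cyano groups stands between two methylene groups.

The forecaster reasoned that two cyano groups make the alkene a very willing partner, so that the barrier should be below what plain alkenes need. It reasoned that joining C8 to the doubly substituted carbon, with uneven bond making, would add something back to the climb. The forecaster expected a clear release of energy, since two pi bonds would be traded for two sigma bonds. It thought that the new carbon-carbon and carbon-oxygen bonds would more than repay what the dipole gives up.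

Now to the energies, and a word on convention comes before them: unless something else is named, an energy here is an electronic energy at ωB97M-V/def2-TZVP on geometries from B3LYP-D3(BJ)/def2-SVP in the gas phase, and a barrier is counted from the separated molecules. For this saddle point the calculation gives a -2.1 kcal/mol barrier in electronic energy above the separated molecules at ωB97M-V/def2-TZVP//B3LYP-D3(BJ)/def2-SVP in the gas phase. On the height of the climb: the blind forecast of 10.0 kcal/mol for the barrier in electronic energy above the separated molecules at ωB97M-V/def2-TZVP//B3LYP-D3(BJ)/def2-SVP in the gas phase lies 12.1 kcal/mol over the calculated value. The ring closure itself comes with a reaction energy in electronic energy between the separate, relaxed molecules of the two sides at ωB97M-V/def2-TZVP//B3LYP-D3(BJ)/def2-SVP in the gas phase that comes to -34.0 kcal/mol. The blind forecast of -30.0 kcal/mol for the reaction energy in electronic energy between the separate, relaxed molecules of the two sides at ωB97M-V/def2-TZVP//B3LYP-D3(BJ)/def2-SVP in the gas phase lies 4.0 kcal/mol over the calculated value.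

That was the bare electronic energy, and the same saddle point can be quoted in other kinds of energy. Zero-point energy is the vibrational energy that a molecule keeps even in its lowest state. With it included one finds a -0.5 kcal/mol barrier in electronic energy with zero-point energy above the separated molecules at ωB97M-V/def2-TZVP//B3LYP-D3(BJ)/def2-SVP in the gas phase. The enthalpy version is a -1.0 kcal/mol barrier in enthalpy above the separated molecules at ωB97M-V/def2-TZVP//B3LYP-D3(BJ)/def2-SVP in the gas phase. Free energy is the next kind: going from electronic energy to free energy (harmonic, 1 atm) at B3LYP-D3(BJ)/def2-SVP in the gas phase raises the barrier, counted from the separated molecules, by 14.0 kcal/mol. That leaves an 11.9 kcal/mol barrier in free energy (harmonic, 1 atm) above the separated molecules at ωB97M-V/def2-TZVP//B3LYP-D3(BJ)/def2-SVP in the gas phase. Treating the low modes differently yields a 12.8 kcal/mol barrier in free energy (low modes after Grimme, 1 atm) above the separated molecules at ωB97M-V/def2-TZVP//B3LYP-D3(BJ)/def2-SVP in the gas phase. Changing the standard state brings a 10.0 kcal/mol barrier in free energy (harmonic, 1 M) above the separated molecules at ωB97M-V/def2-TZVP//B3LYP-D3(BJ)/def2-SVP in the gas phase, or, with the other treatment of the low modes, a 10.9 kcal/mol barrier in free energy (low modes after Grimme, 1 M) above the separated molecules at ωB97M-V/def2-TZVP//B3LYP-D3(BJ)/def2-SVP in the gas phase.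

Last, the level of theory: keeping the structures of the saddle point and of the minima on both sides as B3LYP-D3(BJ)/def2-SVP gave them, the barrier in electronic energy above the separated molecules in the gas phase is -5.4 kcal/mol at B3LYP-D3(BJ)/def2-SVP, -5.9 kcal/mol at B3LYP-D3(BJ)/6-31G(d), -4.2 kcal/mol at PBE0-D3(BJ)/def2-TZVP, -1.4 kcal/mol at ωB97X-D/6-311+G(d,p) and -2.1 kcal/mol at ωB97M-V/def2-TZVP.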